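What could the forecaster see, and what not? It had the two drawn structures, the list of bonds that change, the method and the question. It had no energy, no length and no bond order. I start from the same place.

I read the reactant, `[H]/N=[C:8]1\O[CH:3]=[C:6](N)[C:5]1=C`. It is a five-membered ring. The ring oxygen joins C8 and C3. C3 is double-bonded to C6, and C6 bears the amino group. C6 is joined to C5, which carries an exocyclic methylene group. C5 goes back to C8, and C8 carries the exocyclic imine. Now the product, `[H]/N=[C:8]1\O[CH:3]1[C:6](N)=[C:5]=C`. C8, the oxygen and C3 make a three-membered ring. C6 hangs off C3, and a cumulated pair of double bonds runs through C5 to the methylene end.

I commit to the bond changes. C8-C3 forms. C8-C5 breaks. C6-C5 rises to a double bond. C6-C3 drops to a single bond. So C8 moves from C5 to C3, across C6. The reacting atoms C8, C3, C6 and C5 form a ring of four atoms at the transition state.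

Next, the reasoning from the drawing alone. The forecaster reasoned that the reactant would give up its conjugation when C3 becomes a saturated carbon. It thought that a small ring and a cumulated diene should lie high above the five-membered ring. It reasoned that a carbon shift of this kind would have poor orbital overlap, so the saddle should be costly on that count as well. The forecaster argued that the amino group and the imine nitrogen could take up some charge, which it thought would keep the cost from being prohibitive. From the climb it inferred that the transition state should look like the product. The forecaster pictured C8 bridging C5 and C3, with the breaking bond expected to be stretched beyond a normal single bond. It expected the forming bond to be fairly short, and it guessed that the breaking bond would be slightly the longer of the two.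

Now the calculation, one thing at a time. I take the shape of the path as my starting question: the path has a single stage.

Geometry next. I begin with the new bond. The optimised saddle point has C8-C3 measuring 1.61 Å at the transition state. On this distance, the forecast of 1.95 Å for C8-C3 came out 0.34 Å too long. For reference, the same contact ends as C8-C3 measuring 1.44 Å at the product end of the path.

Then the bond that is given up. It starts as C8-C5 measuring 1.49 Å at the reactant end of the path. At the saddle I find C8-C5 measuring 1.96 Å at the transition state. The forecast of 2.15 Å for C8-C5 came out 0.19 Å too long.

Now the cost. A convention is needed here: energies are given in electronic energy at M06-2X/def2-TZVP//B3LYP-D3(BJ)/def2-SVP in the gas phase, unless something else is named, and a barrier is counted from the minimum at the reactant end of the path. The end of the path comes with a reaction energy in electronic energy between the minima at the two ends of the path at M06-2X/def2-TZVP//B3LYP-D3(BJ)/def2-SVP in the gas phase that comes to 48.5 kcal/mol. I check two other methods on the same structures. One yields a barrier of 92.2 kcal/mol in electronic energy above the minimum at the reactant end of the path at B3LYP-D3(BJ)/def2-SVP in the gas phase. Another yields a barrier of 91.9 kcal/mol in electronic energy above the minimum at the reactant end of the path at ωB97M-V/def2-TZVP//B3LYP-D3(BJ)/def2-SVP in the gas phase. The reference value is a barrier of 91.2 kcal/mol in electronic energy above the minimum at the reactant end of the path at M06-2X/def2-TZVP//B3LYP-D3(BJ)/def2-SVP in the gas phase. Set against that number, the blind forecast of 52.0 kcal/mol for the barrier in electronic energy above the minimum at the reactant end of the path at M06-2X/def2-TZVP//B3LYP-D3(BJ)/def2-SVP in the gas phase came out 39.2 kcal/mol too low.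

What remains is how far the bonds have come. One definition: by bond order is meant the Wiberg bond order in the IAO basis, by charge the IAO charge, at B3LYP-D3(BJ)/def2-SVP. The two flanking bonds show a C6-C5 bond order of 1.39 at the transition state and a C6-C3 bond order of 1.15. For the new bond, C8-C3 stands at 70% of its change in bond order. For the other, C8-C5 stands at 57% of its change in bond order. Over both, on average the two forming and breaking bonds stand at 64% of their change in bond order. Regarding the position of the saddle along the path, the blind forecast that the transition state would be late holds: this is a late transition state.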